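Two bonds form and one breaks in `c1cc2c(cc1)c([CH:4]=[O:7])co2.[C@@H]1([C:11]([OH:8])=O)CCC[N:10]1/[CH:6]=[CH:3]/C>>C1C[C@@H]([C:11]([O-:8])=O)/[N+:10](C1)=[CH:6]/[C@@H:3](C)[C@H:4](c1coc2ccccc21)[OH:7]`: C4-C3 and O7-H8 are new bonds, and H8-O8 is lost. C6-C3 falls to a single bond, N10-C6 becomes a double bond, and O7-C4 becomes single. In the product N10 carries a positive charge and O8 a negative one. The step is an addition of a proline enamine to an aldehyde.

What has to be known before anyone can quote a barrier for this step? Which kind of energy is meant, and counted from what? How high is the saddle point on each choice, and where does the product stand against the reactants?

A convention comes before any number: energies are gas-phase electronic energy, measured from the separate molecules, where nothing else is named. OrbMol v2 (a neural network potential) produced both geometries and energies. On that convention the computation returns a 5.4 kcal/mol barrier, in electronic energy, above the separate molecules. One starting conformer lies behind the barrier.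

What becomes of that figure once vibrations and the standard state enter? The treatment of low modes after Grimme gives each vibration an entropy between that of a harmonic oscillator and that of a free rotor, the softer vibrations lying closer to the rotor, while zero-point energy and enthalpy stay harmonic. Free energy answers with a 20.8 kcal/mol barrier, in free energy (low modes treated after Grimme, 298 K, 1 atm), above the separated molecules. In free energy, the barrier from the isolated molecules is 15.4 kcal/mol higher than in electronic energy.

The kind of energy is one choice; the zero of the count is another. Must the two molecules be taken as apart, or may they be taken as a bound pair? With the pair as the zero, the calculation yields a 15.4 kcal/mol barrier, in electronic energy, above the two partners' complex. The electronic barrier is 10.0 kcal/mol higher from the complex of both partners than from the separated molecules. The free-energy count on that same zero comes to a 16.7 kcal/mol barrier, in free energy, above the complex of both partners.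

The last question is where the step leads. The step has a 1.2 kcal/mol reaction energy, in electronic energy, between the path's two minima (a count that starts at the reactant complex). The potential was built to copy ωB97M-V with def2-TZVPD. To match DFT on steps of this kind, the energy of the saddle point was lowered by three tenths of a kcal/mol. The electronic energies contain no zero-point energy, while a hydrogen moves in this step.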